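`C=C(C(N)=O)/[CH:9]=[CH:6]\[CH:4]=[CH:3]/[CH3:1]`

Let us start at the board with the chain as drawn. C1 is a methyl carbon, bonded to C3 of the C3-C4 double bond. At the far end stands C9, in the C6-C9 double bond, carrying one hydrogen and bonded to a carbon that bears a terminal methylene and the amide group. We write the step as `C=C(C(N)=O)/[CH:9]=[CH:6]\[CH:4]=[CH:3]/[CH3:1]>>C=C(C(N)=O)[CH2:9]/[CH:6]=[CH:4]\[CH:3]=[CH2:1]`.

As drawn, from left to right, this step is a [1,5]-sigmatropic hydrogen shift.

The bond H1-C1 breaks and H1-C9 forms. C1-C3 rises to a double bond, C4-C6 rises to a double bond, C3-C4 drops to a single bond and C6-C9 drops to a single bond.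

How high should this climb be? The forecaster reasoned that H1 must travel between two carbons held apart by a flexible chain. It reasoned that the partial bonds would be long. The amide-bearing group should make C9 a touch better at accepting the hydrogen, and the forecaster expected only a small help from that. The forecaster thought the groups around C9 would push the other way. For the energy of the step, the forecaster reasoned that the product would give up the extended conjugation of the reactant. It reasoned that a diene ending in an unsubstituted methylene would also cost stability. The forecaster expected the product to lie above the reactant.

Now we fix our terms: the level is ωB97M-V/def2-TZVP//B3LYP-D3(BJ)/def2-SVP in the gas phase, the energies are given in electronic energy and a barrier is counted from the reactant at its lowest located minimum, unless something else is named. The calculation gives a barrier of 40.3 kcal/mol at ωB97M-V/def2-TZVP//B3LYP-D3(BJ)/def2-SVP in the gas phase, in electronic energy, above the reactant at its lowest located minimum. The blind forecast of 36.0 kcal/mol for the barrier in electronic energy above the reactant at its lowest located minimum at ωB97M-V/def2-TZVP//B3LYP-D3(BJ)/def2-SVP in the gas phase was 4.3 kcal/mol too low.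

Let us walk through the kinds of energy. With zero-point energy we reach a barrier of 37.4 kcal/mol at ωB97M-V/def2-TZVP//B3LYP-D3(BJ)/def2-SVP in the gas phase, in electronic energy with zero-point energy, above the reactant at its lowest located minimum. In enthalpy we have a barrier of 36.6 kcal/mol at ωB97M-V/def2-TZVP//B3LYP-D3(BJ)/def2-SVP in the gas phase, in enthalpy, above the reactant at its lowest located minimum. Free energy brings a barrier of 38.7 kcal/mol at ωB97M-V/def2-TZVP//B3LYP-D3(BJ)/def2-SVP in the gas phase, in free energy (harmonic, 1 atm), above the reactant at its lowest located minimum. The other standard state brings a barrier of 38.7 kcal/mol at ωB97M-V/def2-TZVP//B3LYP-D3(BJ)/def2-SVP in the gas phase, in free energy (harmonic, 1 M), above the reactant at its lowest located minimum.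

A further treatment sets each vibration's entropy between that of a harmonic oscillator and that of a free rotor, and the softer the vibration, the closer to the rotor. Treated that way, the saddle point stands at a barrier of 38.4 kcal/mol at ωB97M-V/def2-TZVP//B3LYP-D3(BJ)/def2-SVP in the gas phase, in free energy (low modes after Grimme, 1 atm), above the reactant at its lowest located minimum. We then write down a barrier of 38.4 kcal/mol at ωB97M-V/def2-TZVP//B3LYP-D3(BJ)/def2-SVP in the gas phase, in free energy (low modes after Grimme, 1 M), above the reactant at its lowest located minimum.

From where do we count? The minimum at the reactant end of the path is a starting point of its own, and from there we count a barrier of 37.6 kcal/mol at ωB97M-V/def2-TZVP//B3LYP-D3(BJ)/def2-SVP in the gas phase, in electronic energy, above the minimum at the reactant end of the path.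

Now to where the step leads. The step comes with a 1.6 kcal/mol reaction energy at ωB97M-V/def2-TZVP//B3LYP-D3(BJ)/def2-SVP in the gas phase, in electronic energy, between the reactant and the product, each at its lowest located minimum. The blind forecast of 5.0 kcal/mol for the reaction energy in electronic energy between the reactant and the product, each at its lowest located minimum at ωB97M-V/def2-TZVP//B3LYP-D3(BJ)/def2-SVP in the gas phase was 3.4 kcal/mol too high. We also note a 1.6 kcal/mol reaction energy at ωB97M-V/def2-TZVP//B3LYP-D3(BJ)/def2-SVP in the gas phase, in electronic energy, between the minima at the two ends of the path. We finish with a 3.0 kcal/mol reaction energy at B3LYP-D3(BJ)/def2-SVP in the gas phase, in electronic energy, between the minima at the two ends of the path.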